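The isobutyl member: `C[C:7]#[CH:6].CC(C)C[S:5][OH:3]>>CC(C)C[S@@:5]([C:7](C)=[CH2:6])=[O:3]`. The cyclopentyl member: `C[C:7]#[CH:6].C1CCC([S:5][OH:3])C1>>C[C:7](=[CH2:6])[S@:5](C1CCCC1)=[O:3]`.

One class holds both reactions shown: taken from left to right as drawn, either one is a syn addition of a sulfenic acid to an alkyne over five centres, giving the vinyl sulfoxide.

Single change between the two: S5 bears an isobutyl group in the isobutyl member and a cyclopentyl group in the cyclopentyl member. That group sits directly on S5 on both sides of each reaction, attached through a methylene carbon in the isobutyl member and through a carbon of the five-membered ring in the cyclopentyl member. S5 is itself an atom whose bonds change, and on the right-hand side the group stands two bonds from C7 and two from O3.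

Left-hand side, both reactions: two molecules. One is propyne, with H on C6 and methyl on C7. The other is the sulfenic acid, where S5 holds O3 and O3 holds H3. Right-hand side: one molecule, the vinyl sulfoxide.

Bonds to note for both: C6-H3 and C7-S5 are new, O3-H3 is gone. C6-C7 is drawn triple on the left-hand side and double on the right-hand side. The sulfur-oxygen bond is drawn single on the left-hand side and double on the right-hand side.

Only the level changes; the reaction energies stay electronic and in the gas phase; a difference of 1.0 kcal/mol or less is too close to call; above that, the lower reaction energy is the more negative or less positive one; at neither level is a structure relaxed again: reactants and products stand as optimised at B3LYP-D3(BJ)/def2-SVP; either member's reaction energy is a difference between the separate, relaxed molecules of the two sides: right-hand side less left-hand side.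

The reaction energies at M06-2X/def2-TZVP are -27.1 kcal/mol (the isobutyl member) and -28.2 kcal/mol (the cyclopentyl member), so that the cyclopentyl member lies 1.1 kcal/mol lower.

At ωB97M-V/def2-TZVP, -29.9 kcal/mol is computed as the reaction energy of the isobutyl member, -30.9 kcal/mol as that of the cyclopentyl member: too close to call, the difference being 1.0 kcal/mol.

Subtracting the isobutyl member's reaction energy from the cyclopentyl member's gives the energy of a formal exchange: the cyclopentyl member's reaction forwards, the isobutyl member's backwards.

The step from M06-2X/def2-TZVP to ωB97M-V/def2-TZVP changes the reaction energy of the isobutyl member by -2.8 kcal/mol and that of the cyclopentyl member by -2.7 kcal/mol; the difference was -1.1 kcal/mol and becomes -1.0 kcal/mol: a change of 0.1 kcal/mol.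

In this class, where 217 pairs of 172 reactions are counted, by size, reaction energies shift by 2.9 kcal/mol in the median and differences change by 0.2 kcal/mol; eight in ten differences change by no more than 0.6 kcal/mol; for the 139 pairs that can be ranked at M06-2X/def2-TZVP, the ranking at ωB97M-V/def2-TZVP is the same in 132, reversed in none and too close to call in 7; this pair was itself counted.

Looking ahead to the next pair of this class, estimate the difference at ωB97M-V/def2-TZVP by the one at M06-2X/def2-TZVP; eight times out of ten the two lie within 0.6 kcal/mol; the lower member stays the lower in 132 of 139 pairs that can be ranked; the 0.2 kcal/mol of a difference compares with 2.9 kcal/mol for a reaction energy on its own: at least double; the accuracy of either level is not what these counts test.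

This pair's own difference changes by 0.1 kcal/mol between the two settings, within the rule's 0.6 kcal/mol; and a ranking is possible at M06-2X/def2-TZVP (the cyclopentyl member lower) but not at ωB97M-V/def2-TZVP.

How often such an estimate holds was counted on some computed cases of the class; for further cases it may hold less often.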